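How high is the barrier of this azide and alkyne step, when one saddle point seems to carry several numbers?

Let us start with the drawing, `C=C[N:1]=[N+:9]=[N-:4].COC(C[C:5]#[CH:6])OC>>C=C[n:1]1[n:9][n:4][cH:6][c:5]1CC(OC)OC`. The azide chain runs N1, N9, N4, with a vinyl group on N1, and N4 is its free end. In the alkyne, C6 is the terminal carbon and bears a hydrogen. C5 carries a methylene group that leads on to a carbon with two methoxy groups. The new bonds are N1-C5 and N4-C6, which puts the vinyl group and the methoxy-bearing chain on neighbouring ring atoms. The product holds a five-membered ring.

The step drawn here, read from left to right, is a 1,3-dipolar cycloaddition of an azide to an alkyne.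

What would one predict from the structures alone? The forecaster reasoned that both partners were electronically unactivated. It expected the vinyl group to trim the barrier a little. It thought the neighbouring groups would push the barrier back up. The forecaster reasoned that two new sigma bonds and the new ring should make the step strongly exothermic. It expected those neighbouring groups to reduce that slightly.

Now we need a reference point: what follows is electronic energy at ωB97M-V/def2-TZVP on geometries from B3LYP-D3(BJ)/def2-SVP in the gas phase, with each barrier counted from the separated molecules, wherever nothing else is named. For this pair, the calculation arrives at a 20.0 kcal/mol barrier above the separated molecules, in electronic energy at ωB97M-V/def2-TZVP//B3LYP-D3(BJ)/def2-SVP in the gas phase. The blind forecast of 26.0 kcal/mol for the barrier in electronic energy above the separated molecules at ωB97M-V/def2-TZVP//B3LYP-D3(BJ)/def2-SVP in the gas phase turned out 6.0 kcal/mol too high.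

Now let us change the kind of energy. Zero-point energy comes in next, giving a 20.4 kcal/mol barrier above the separated molecules, in electronic energy with zero-point energy at ωB97M-V/def2-TZVP//B3LYP-D3(BJ)/def2-SVP in the gas phase. Enthalpy brings a 20.2 kcal/mol barrier above the separated molecules, in enthalpy at ωB97M-V/def2-TZVP//B3LYP-D3(BJ)/def2-SVP in the gas phase.

The free energy of activation is the free energy of the saddle point minus that of the starting molecules, at a chosen temperature and standard state. The harmonic treatment yields a 31.4 kcal/mol barrier above the separated molecules, in free energy (harmonic, 1 atm) at ωB97M-V/def2-TZVP//B3LYP-D3(BJ)/def2-SVP in the gas phase. A different treatment of the low modes brings a 33.1 kcal/mol barrier above the separated molecules, in free energy (low modes after Grimme, 1 atm) at ωB97M-V/def2-TZVP//B3LYP-D3(BJ)/def2-SVP in the gas phase. Changing the standard state gives a 29.5 kcal/mol barrier above the separated molecules, in free energy (harmonic, 1 M) at ωB97M-V/def2-TZVP//B3LYP-D3(BJ)/def2-SVP in the gas phase. With both changes, the calculation has a 31.2 kcal/mol barrier above the separated molecules, in free energy (low modes after Grimme, 1 M) at ωB97M-V/def2-TZVP//B3LYP-D3(BJ)/def2-SVP in the gas phase.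

Next, keep the geometries and change the level: with the saddle point and the minima on both sides kept as optimised at B3LYP-D3(BJ)/def2-SVP, the barrier in electronic energy above the separated molecules in the gas phase comes to 13.6 kcal/mol at B3LYP-D3(BJ)/def2-SVP, 19.5 kcal/mol at ωB97X-D/6-311+G(d,p), 17.9 kcal/mol at ωB97X-D/def2-SVP and 20.0 kcal/mol at ωB97M-V/def2-TZVP. Taking the levels one at a time, set against B3LYP-D3(BJ)/def2-SVP, ωB97X-D/def2-SVP//B3LYP-D3(BJ)/def2-SVP raises the barrier, counted from the separated molecules, by 4.3 kcal/mol; both barriers are in electronic energy in the gas phase. Likewise, set against B3LYP-D3(BJ)/def2-SVP, ωB97X-D/6-311+G(d,p)//B3LYP-D3(BJ)/def2-SVP raises the barrier, counted from the separated molecules, by 5.9 kcal/mol; both barriers are in electronic energy in the gas phase.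

Solvent models come last. With the first of them, at B3LYP-D3(BJ)/def2-SVP, in electronic energy, a conductor-like polarizable continuum model of acetonitrile in place of the gas phase raises the barrier, counted from the separated molecules, by 1.7 kcal/mol. Next, at B3LYP-D3(BJ)/def2-SVP, in electronic energy, the SMD (solvation model based on density) continuum model of acetonitrile in place of the gas phase moves the barrier, counted from the separated molecules, by 0.6 kcal/mol: the two values count as about the same. Finally, at B3LYP-D3(BJ)/def2-SVP, in electronic energy, the SMD (solvation model based on density) continuum model of toluene in place of the gas phase moves the barrier, counted from the separated molecules, by 0.2 kcal/mol: the two values count as about the same.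

That leaves the place where the step leads. The step has a reaction energy of -66.9 kcal/mol between the minima at the two ends of the path, in electronic energy at B3LYP-D3(BJ)/def2-SVP in the gas phase. It also has a reaction energy of -68.0 kcal/mol between the minima at the two ends of the path, in electronic energy at ωB97M-V/def2-TZVP//B3LYP-D3(BJ)/def2-SVP in the gas phase. The calculation adds a reaction energy of -72.7 kcal/mol between the separate, relaxed molecules of the two sides, in electronic energy at ωB97M-V/def2-TZVP//B3LYP-D3(BJ)/def2-SVP in the gas phase. The blind forecast of -60.0 kcal/mol for the reaction energy in electronic energy between the separate, relaxed molecules of the two sides at ωB97M-V/def2-TZVP//B3LYP-D3(BJ)/def2-SVP in the gas phase turned out 12.7 kcal/mol too high.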